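Look at what sits on the reacting atoms in this drawing: `N#CC[N:1]=[N+:2]=[N-:9].C=CC[CH:6]=[CH2:8]>>C=CC[C@@H:6]1[N:9]=[N:2][N:1](CC#N)[CH2:8]1`. As drawn, from left to right, this step is a 1,3-dipolar cycloaddition of an azide to an alkene. What do you have on the left? The azide `N#CC[N:1]=[N+:2]=[N-:9]` is a chain of three nitrogens, N1, N2 and N9, and a cyanomethyl group sits on N1. N2, in the middle, bears a formal plus charge; N9, at the end, bears a formal minus charge and has no other partner. The diene `C=CC[CH:6]=[CH2:8]` brings its double bond C8-C6: C8 is a methylene end, and C6 carries one hydrogen and an allyl group. What do you have on the right? The product `C=CC[C@@H:6]1[N:9]=[N:2][N:1](CC#N)[CH2:8]1` is a single molecule with a five-membered ring of three nitrogens and two carbons, and it has no formal charges. Which bonds are new? N1-C8 forms, and N9-C6 forms. And what is gone? C8-C6 drops to a single bond, and N1-N2 drops to a single bond. Now look at C6 in the product: it is a stereocentre, drawn in one configuration, with N9, C8, its hydrogen and the allyl group around it. Electronic energies in the gas phase are used throughout; each reaction energy is taken between the separate, relaxed molecules of the two sides; one set of geometries, optimised at B3LYP-D3(BJ)/def2-SVP, serves both levels. This step's reaction energy reads -32.3 kcal/mol at M06-2X/def2-TZVP and -35.1 kcal/mol at ωB97M-V/def2-TZVP: a shift of -2.8 kcal/mol. Within the class, over 636 counted steps, the median shift is -3.4 kcal/mol and eight of ten fall between -4.0 kcal/mol and -2.8 kcal/mol; this step is among those counted and lies at the upper end of that span. Given a further step of the class, the estimate of the reaction energy at ωB97M-V/def2-TZVP is the value at M06-2X/def2-TZVP less 3.4 kcal/mol, allowing 0.6 kcal/mol, as far as that span reaches from the median; the margin is on the shift between the two levels alone, not on how accurate either level is. Applied to this step, the rule turns -32.3 kcal/mol into -35.7 kcal/mol (less 3.4 kcal/mol); at ωB97M-V/def2-TZVP the calculation gives -35.1 kcal/mol; 0.6 kcal/mol apart, inside the margin.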